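Methoxymethyl member, then 1,3-dioxolan-2-yl member: `COC[C:6](=[C:4]=[O:1])[C:10](C)=[O:5].C[CH:2]=[O:9]>>COC[C:6]1=[C:10](C)[O:5][C@H:2](C)[O:9][C:4]1=[O:1]` and `C[C:10](=[O:5])[C:6](C1OCCO1)=[C:4]=[O:1].C[CH:2]=[O:9]>>C[C:10]1=[C:6](C2OCCO2)[C:4](=[O:1])[O:9][C@@H:2](C)[O:5]1`. Taken from left to right as drawn, each of the two reactions is a [4+2] cycloaddition of an alpha-oxoketene with a carbonyl compound to a 1,3-dioxin-4-one.

One swap between the two: the methoxymethyl member has a methoxymethyl group on C6, bound through its methylene carbon, and the 1,3-dioxolan-2-yl member has a 1,3-dioxolan-2-yl group there, bound through the ring carbon between its two oxygens. Left-hand side, both members: two molecules. One is the alpha-oxoketene, where C6 is double-bonded to the ketene carbon C4, which carries O1, and single-bonded to the acetyl carbon C10, which carries O5. The other is acetaldehyde, with O9 double-bonded to C2. Right-hand side: the ring product. Going round the ring: O5, C2, O9, C4, C6, C10. New on the right are the two bonds O5-C2 and C4-O9. No bond is gone outright. C2-O9, O5-C10 and C6-C4 each drop to a single bond, and C10-C6 rises to a double bond. C6 is an atom whose bonds change, and the group sits directly on it, on both sides. C4, next to C6, carries the new bond C4-O9; O5, one atom beyond C10 on the other side of C6, carries the new bond O5-C2.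

The four numbers rest on the structures optimised at B3LYP-D3(BJ)/def2-SVP; reaction energies are ranked with their signs, the more negative being the lower, and not ranked at 1.0 kcal/mol or less apart; for both members the reaction energy is taken between the separate, relaxed molecules of the two sides, right-hand side less left-hand side; gas phase and electronic energy are common to the four reaction energies. The methoxymethyl member's reaction energy at B3LYP-D3(BJ)/def2-SVP amounts to -34.3 kcal/mol, the 1,3-dioxolan-2-yl member's to -34.6 kcal/mol; the two differ by 0.3 kcal/mol: too close to call. At B3LYP-D3(BJ)/def2-TZVP, -25.9 kcal/mol is computed as the reaction energy of the methoxymethyl member, -27.2 kcal/mol as that of the 1,3-dioxolan-2-yl member: the 1,3-dioxolan-2-yl member is lower in reaction energy by 1.3 kcal/mol. The difference, the 1,3-dioxolan-2-yl member's reaction energy less the methoxymethyl member's, is what a formal exchange would cost or give: the 1,3-dioxolan-2-yl member's reaction forwards together with the methoxymethyl member's backwards. The methoxymethyl member's reaction energy shifts by +8.4 kcal/mol between B3LYP-D3(BJ)/def2-SVP and B3LYP-D3(BJ)/def2-TZVP; the 1,3-dioxolan-2-yl member's shifts by +7.4 kcal/mol; with its sign, the difference is -0.3 kcal/mol before and -1.3 kcal/mol after the change, 1.0 kcal/mol apart. For this class the count runs over 824 pairs, which draw on 468 reactions: by size, reaction energies shift by 7.5 kcal/mol in the median and differences change by 0.5 kcal/mol; eight in ten differences change by no more than 1.0 kcal/mol; for the 551 pairs that can be ranked at B3LYP-D3(BJ)/def2-SVP, the ranking at B3LYP-D3(BJ)/def2-TZVP is the same in 502, reversed in none and too close to call in 49; the pairs counted for the class include this pair. In the case of one more pair from this class, take the difference at B3LYP-D3(BJ)/def2-TZVP to be its value at B3LYP-D3(BJ)/def2-SVP: within 1.0 kcal/mol of that value eight times out of ten; of the 551 ranked pairs the ranking survives in 502; for a single reaction energy the median shift is 7.5 kcal/mol: at least twice a difference's 0.5 kcal/mol; what is measured is the change of level, not the error of either level. Held against that rule, this pair's difference changes by 1.0 kcal/mol, within the rule's 1.0 kcal/mol; and a ranking is possible at B3LYP-D3(BJ)/def2-TZVP (the 1,3-dioxolan-2-yl member lower) but not at B3LYP-D3(BJ)/def2-SVP.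

How often such an estimate holds was counted on some computed cases of the class; for further cases it may hold less often.

The reaction energies are better taken from ωB97M-V/def2-TZVP, which on the same geometries gives -33.1 kcal/mol for the methoxymethyl member and -33.3 kcal/mol for the 1,3-dioxolan-2-yl member. By those values the two reaction energies are too close to rank.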